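`COC(=O)O[C:10]1=[CH:6][CH:5]=[CH:2][CH2:3][S:7](=O)(=O)[CH2:4]1`

Two bonds have to break, C3-S7 and C4-S7, and the reaction as drawn is `COC(=O)O[C:10]1=[CH:6][CH:5]=[CH:2][CH2:3][S:7](=O)(=O)[CH2:4]1>>COC(=O)O[C:10](/[CH:6]=[CH:5]\[CH:2]=[CH2:3])=[CH2:4].O=[S:7]=O`. As drawn, from left to right, this step is a cheletropic loss of sulfur dioxide from a 2,7-dihydrothiepine 1,1-dioxide to a hexa-1,3,5-triene whose middle double bond is cis along the chain. The reactant `COC(=O)O[C:10]1=[CH:6][CH:5]=[CH:2][CH2:3][S:7](=O)(=O)[CH2:4]1` is a seven-membered cyclic sulfone with a methyl carbonate group on the ring. Its sulfur, S7, bears two oxo oxygens and is bonded to two methylene carbons, C3 and C4. The other four ring atoms form a carbon chain running from C4 through C10, C6, C5 and C2 to C3, with C6-C10 and C2-C5 drawn as double bonds. C10 carries the carbonate oxygen and no hydrogen, while C6, C5 and C2 carry one hydrogen each. Two molecules stand on the product side. One is sulfur dioxide `O=[S:7]=O`, which consists of S7 and its two oxygens. The other is the open-chain triene `[CH2:3]=[CH:2]/[CH:5]=[CH:6]\[C:10](=[CH2:4])OC(=O)OC`, with C4 and C3 as its methylene ends and the carbonate oxygen on the second chain carbon, C10. In this chain C10-C4 rises to a double bond. C5-C6 and C3-C2 each rise to a double bond as well. C6-C10 drops to a single bond, and C2-C5 drops to a single bond. Only the level of the energy changes: the geometries are those of B3LYP-D3(BJ)/def2-SVP; all energies are electronic energies in the gas phase; by reaction energy is meant the difference between the separate, relaxed molecules of the two sides. The reaction energy of this step is 3.6 kcal/mol at B3LYP/def2-SVP, 13.1 kcal/mol at B3LYP-D3(BJ)/def2-SVP; that is a shift of +9.5 kcal/mol. Among the 137 steps counted for this class, shifts run from +8.4 kcal/mol to +9.9 kcal/mol in eight cases of ten, with a median of +8.9 kcal/mol; among those counted, this step lies inside that span. With a further step of this class in hand, add 8.9 kcal/mol to the value at B3LYP/def2-SVP, and the result estimates its reaction energy at B3LYP-D3(BJ)/def2-SVP; the margin is 1.0 kcal/mol, as far as that span reaches from the median; what the margin covers is the shift's spread among the counted steps, not the error of either level. Worked on this step, 3.6 kcal/mol plus 8.9 kcal/mol makes 12.5 kcal/mol; at B3LYP-D3(BJ)/def2-SVP the calculation gives 13.1 kcal/mol; 0.6 kcal/mol apart, inside the margin. B3LYP-D3(BJ)/def2-SVP puts this step's reaction energy too low: on the same geometries ωB97M-V/def2-TZVP gives +20.6 kcal/mol.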